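`C[c:6]1[n:5][n:4](-c2cccc(Br)c2)[c:9](=O)[o:2]1`

A methyl group sits on C6 and a meta-bromophenyl group on N4, and C9, the ring neighbour of N4, carries a carbonyl oxygen: `C[c:6]1[n:5][n:4](-c2cccc(Br)c2)[c:9](=O)[o:2]1>>C[C:6]#[N+:5][N-:4]c1cccc(Br)c1.O=[C:9]=[O:2]`. As drawn, from left to right, this step is a loss of carbon dioxide from a 1,3,4-oxadiazol-2(3H)-one to a nitrile imine. The starting molecule, `C[c:6]1[n:5][n:4](-c2cccc(Br)c2)[c:9](=O)[o:2]1`, is a single five-membered ring, and its members run C6, N5, N4, C9, O2 and back to C6. The right-hand side holds two separate molecules. One is the open chain `C[C:6]#[N+:5][N-:4]c1cccc(Br)c1`. In it C6 has two neighbours, the methyl carbon and N5, and N4 has two, N5 and the aryl ring. N5 bears a formal plus charge and N4 a formal minus charge. The other molecule is carbon dioxide, `O=[C:9]=[O:2]`, built from C9, O2 and the carbonyl oxygen of the ring. Two ring bonds are gone: C6-O2 breaks, and N4-C9 breaks. Every bond on the right joins atoms already bonded on the left. C9-O2, a single bond in the ring, rises to a double bond, and C9 then carries double bonds to both of its oxygens. C6-N5, a ring bond on the left, is drawn as a triple bond in the open chain. Each reaction energy is taken between the separate, relaxed molecules of the two sides; all energies are electronic energies in the gas phase; one set of geometries, optimised at B3LYP-D3(BJ)/def2-SVP, serves both levels. The reaction energy of this step is 43.9 kcal/mol at B3LYP-D3(BJ)/def2-SVP, 36.9 kcal/mol at B3LYP-D3(BJ)/def2-TZVP: the reaction energy shifts by -7.0 kcal/mol. Over 111 counted steps of this class, the median shift is -7.5 kcal/mol, with eight of ten between -7.9 kcal/mol and -6.9 kcal/mol; this step is among those counted and lies inside that span. On a further step of the class, the class's rule gives its reaction energy at B3LYP-D3(BJ)/def2-TZVP as the one at B3LYP-D3(BJ)/def2-SVP less 7.5 kcal/mol, give or take 0.6 kcal/mol (how far the span above reaches from its median); the margin is on the shift between the two levels alone, not on how accurate either level is. This step by the rule: 43.9 kcal/mol less 7.5 kcal/mol comes to 36.4 kcal/mol, against 36.9 kcal/mol at B3LYP-D3(BJ)/def2-TZVP; the difference, 0.5 kcal/mol, is inside the margin.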